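Notes to self on one forecast. The forecaster could see the structures, the bonds that change, the level and the medium, and it could see no number from the calculation. The step as drawn: `C/[N+:6]([CH2-:2])=[CH:7]/C.COC[CH:9]=[CH2:5]>>COC[C@H:9]1[C@H:7](C)[N:6](C)[CH2:2][CH2:5]1`. The step drawn here, read from left to right, is a 1,3-dipolar cycloaddition of an azomethine ylide to an alkene. Partner A is `[CH2-:2]/[N+:6](C)=[CH:7]\C`, which bears C2, N6 and C7, and partner B is `[CH2:5]=[CH:9]COC`, which bears C5 and C9.

Reading the drawing first. In partner A, C2 is a bare methylene end with the formal negative charge, N6 carries the formal positive charge and a methyl group, and C7 carries a methyl group. In partner B, C5 is the terminal alkene carbon and C9 carries the methoxymethyl group. Two bonds form, C2-C5 and C7-C9. C9-C5 and C7-N6 drop to single bonds, so a ring of five atoms closes through C2, N6, C7, C9 and C5.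

The forecaster reasoned that the high-lying filled orbital of partner A would feed the empty orbital of partner B. It expected the larger orbital coefficient on C2 to meet the terminus C5, so C2-C5 should be the shorter forming bond. The forecaster judged that C7-C9 would stay longer because it would join the two substituted carbons. It reasoned that the step would be strongly exothermic, and that the transition state should come early with both forming bonds still long. The forecaster argued that the remaining loss of rotational and vibrational freedom would add to the electronic barrier of an unactivated alkene.

Now the geometry of the endo transition state. The optimised structure has a C7-C9 distance of 2.44 Å at the transition state. The forecast of 2.38 Å for C7-C9 turned out 0.06 Å too short, which counts as a hit. On the other forming bond, the same structure has a C2-C5 distance of 2.44 Å. The forecast of 2.20 Å for C2-C5 turned out 0.24 Å too short. For scale, the closed ring has a C7-C9 distance of 1.54 Å at the product end of the path and a C2-C5 distance of 1.54 Å.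

Next, the electrons. The bond orders are of Wiberg's kind, in the IAO basis and the charges are IAO charges, at B3LYP-D3(BJ)/def2-SVP. At the transition state, the new bonds carry a bond order of 0.26 for C7-C9 at the transition state and a bond order of 0.29 for C2-C5. Among the old bonds, the same structure keeps a bond order of 1.63 for C9-C5, a bond order of 1.32 for C7-N6 and a bond order of 1.31 for C2-N6.

How far along is the step at the saddle point? The two forming bonds have made 24% of their change in bond order on average. The blind forecast that the transition state would be early holds: the transition state is early. For the pair of new bonds, the calculation has a synchronicity of 0.96 at the transition state, and the path has a single stage.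

Frontier orbitals come next, starting from the two that face each other: the calculation has the HOMO of partner A at -4.1 eV at B3LYP-D3(BJ)/def2-SVP and the LUMO of partner B at 0.0 eV at B3LYP-D3(BJ)/def2-SVP. The gap from the HOMO of partner A to the LUMO of partner B at B3LYP-D3(BJ)/def2-SVP, 4.1 eV, is smaller than the gap from the HOMO of partner B to the LUMO of partner A at B3LYP-D3(BJ)/def2-SVP, 7.2 eV.

On to the energies. What follows is free energy (low modes after Grimme, 1 M) at ωB97M-V/def2-TZVP on geometries from B3LYP-D3(BJ)/def2-SVP in the gas phase, with each barrier counted from the complex of the two partners, wherever nothing else is named. Distortion is the cost to look at here. The electronic distortion energy of partner A at B3LYP-D3(BJ)/def2-SVP in the gas phase, 7.6 kcal/mol, and that of partner B, 7.6 kcal/mol, are about the same. Against this cost stands an electronic interaction energy of -19.3 kcal/mol between the two distorted partners at the transition state at B3LYP-D3(BJ)/def2-SVP in the gas phase. Across the whole step, the calculation has a -60.8 kcal/mol reaction energy between the minima at the two ends of the path, in free energy (low modes after Grimme, 1 M) at ωB97M-V/def2-TZVP//B3LYP-D3(BJ)/def2-SVP in the gas phase.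

Last comes the climb itself. With the saddle point and the minima on both sides kept as optimised at B3LYP-D3(BJ)/def2-SVP, the barrier in free energy (low modes after Grimme, 1 M) above the complex of the two partners in the gas phase comes to 5.8 kcal/mol at B3LYP-D3(BJ)/def2-SVP, 7.3 kcal/mol at B3LYP/6-31G(d), 4.8 kcal/mol at B3LYP-D3(BJ)/6-31G(d), 6.1 kcal/mol at M06-2X/6-311+G(d,p) and 6.9 kcal/mol at ωB97M-V/def2-TZVP. The blind forecast of 18.0 kcal/mol for the barrier in free energy (low modes after Grimme, 1 M) above the complex of the two partners at ωB97M-V/def2-TZVP//B3LYP-D3(BJ)/def2-SVP in the gas phase turned out 11.1 kcal/mol too high.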